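The question is how far along its path the saddle point of the step `N#CC[C@@H:8]([CH3:5])[O:1][CH:6]=[O:2]>>N#CC[CH:8]=[CH2:5].[O:1]=[CH:6][OH:2]` lies, how that goes with the reaction energy, and whether this step goes with its class.

The bond to be made is H5-O2, and the bonds to be broken are H5-C5 and C8-O1. On the left stands one molecule, the formate ester `C[C@H](CC#N)OC=O`; on the right stand two, the unsaturated nitrile `C=CCC#N` and formic acid `O=CO`. As drawn, from left to right, this step is an ester pyrolysis (syn elimination of an acid from a carboxylic or carbonic ester).

Read along the labels, the reactant joins its acid part and its alkyl part at one link, C8-O1. O1 is the ester oxygen, bonded to C8 on one side and to C6 on the other. C6 is the formyl carbon: it bears one hydrogen, a single bond to O1 and a double bond to O2, so O2 is the carbonyl oxygen. The acid part carries no further group. C8 is a secondary carbon and a stereocentre as drawn. It bears O1, one hydrogen, the methyl carbon C5 and a cyanomethyl group. H5 is one of the three hydrogens on C5. The cyano group stands one methylene away from C8; it is bonded to none of the reacting atoms, and it appears unchanged on both sides of the arrow. No atom bears a formal charge on either side.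

H5 leaves C5 and ends on O2: H5-C5 breaks and H5-O2 forms. C8-O1 breaks, which parts C8 from the ester oxygen. C5-C8 rises to a double bond, the terminal alkene of the nitrile, with C5 as its methylene end and C8 as a carbon bearing one hydrogen and the cyanomethyl group. O1-C6 rises to a double bond and C6-O2 drops to a single bond, so the ester oxygen becomes the carbonyl oxygen of the acid and the former carbonyl oxygen becomes its hydroxyl oxygen. The stereocentre at C8 is gone in the nitrile as drawn. The six atoms O2, H5, C5, C8, O1 and C6 are the reacting atoms, and at the saddle point they form a ring of six atoms.

At B3LYP-D3(BJ)/def2-SVP in the gas phase: electronic energies, counted from the minimum at the reactant end of the path; a bond's progress is the share made of its change in Wiberg bond order between the path's two ends. The step has a barrier of 47.0 kcal/mol and a reaction energy of +14.3 kcal/mol. At the saddle point H5-O2 measures 1.31 Å (bond order 0.36), H5-C5 measures 1.32 Å (bond order 0.47) and C8-O1 measures 2.04 Å (bond order 0.33). On the mean the three forming and breaking bonds have come 54% of their way at the saddle point; the 208 steps of its class computed alike show a median of 53%, eight of ten between 50% and 55%: this step lies at the upper edge of that span, within a point of its end. These steps split at their median reaction energy, +8.8 kcal/mol: the less uphill half has its saddle points at a median of 52%, the other half at 53%: within a point of each other: in this class the two halves do not part; this step is of the more uphill half. The 154 classes computed alike, cut in three by their median reaction energies: in the most downhill third (-108.0 kcal/mol to -35.0 kcal/mol) the classes' saddle points lie at a median of 26%, in the middle third at 39%, in the third at the uphill end (-10.0 kcal/mol to +38.3 kcal/mol) at 51%; this step's class, at +8.8 kcal/mol, is of the last third; for related steps textbooks know this direction, the more downhill the earlier the saddle point, as the Hammond postulate. A next step of this step's class has 3 points to allow for around the class's median: eight of ten or more of its steps keep within that.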